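We begin with the ring of five reacting atoms at the saddle point of `c1coc([S@@:6]([S:4][CH3:7])=[O:5])n1>>[CH2:7]=[S:4].c1coc([S:6][OH:5])n1`: H7, C7, S4, S6 and O5, and it is in this ring that the bonds change. Let us read the left side of the board. S6 is bonded to O5, to S4 and to a carbon of the five-membered ring that holds oxygen and nitrogen. S4 links S6 to C7, and C7 is a methyl carbon that bears H7. Now the right side, which shows two molecules: C7 and S4 stand in one, and S6, O5 and H7 stand in the other. So H7-O5 forms, H7-C7 breaks and S4-S6 breaks. C7-S4 rises to a double bond, and S6-O5 drops to a single bond.

As drawn, from left to right, this step is a syn elimination of a thiosulfinate over five centres, giving a thiocarbonyl compound and a sulfenic acid.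

What does it cost to reach this saddle point? How far does that number differ from one level to the next? And what separates the two sides of the reaction, level by level?

We need a shared convention before we write any energy on the board. The level is B3LYP-D3(BJ)/def2-SVP in the gas phase, the energies are given in electronic energy and a barrier is counted from the reactant at its lowest located minimum, unless something else is named. The saddle point and the minima on both sides are optimised at B3LYP-D3(BJ)/def2-SVP, and each of the other levels is a single point on those geometries.

Let us take the shifts before the barriers, one single point at a time. From B3LYP-D3(BJ)/def2-SVP to B3LYP/6-31G(d)//B3LYP-D3(BJ)/def2-SVP the barrier, counted from the reactant at its lowest located minimum, rises by 4.5 kcal/mol; both barriers are in electronic energy in the gas phase. Next on the board, from B3LYP-D3(BJ)/def2-SVP to B3LYP/def2-SVP//B3LYP-D3(BJ)/def2-SVP the barrier, counted from the reactant at its lowest located minimum, moves by 0.5 kcal/mol: the two values count as about the same; both barriers are in electronic energy in the gas phase. Then we turn to a third single point, and from B3LYP-D3(BJ)/def2-SVP to M06-2X/6-311+G(d,p)//B3LYP-D3(BJ)/def2-SVP the barrier, counted from the reactant at its lowest located minimum, rises by 3.9 kcal/mol; both barriers are in electronic energy in the gas phase. Two single points remain on the board. From B3LYP-D3(BJ)/def2-SVP to PBE0-D3(BJ)/def2-TZVP//B3LYP-D3(BJ)/def2-SVP the barrier, counted from the reactant at its lowest located minimum, rises by 9.3 kcal/mol; both barriers are in electronic energy in the gas phase. For the last of them, from B3LYP-D3(BJ)/def2-SVP to ωB97M-V/def2-TZVP//B3LYP-D3(BJ)/def2-SVP the barrier, counted from the reactant at its lowest located minimum, rises by 11.8 kcal/mol; both barriers are in electronic energy in the gas phase.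

Now we write the barriers themselves beside those shifts, in the same order, beginning from the geometry's own level. The barrier in electronic energy above the reactant at its lowest located minimum in the gas phase, always with the saddle point and the minima on both sides as optimised at B3LYP-D3(BJ)/def2-SVP, comes to 15.9 kcal/mol at B3LYP-D3(BJ)/def2-SVP, 20.4 kcal/mol at B3LYP/6-31G(d), 15.4 kcal/mol at B3LYP/def2-SVP, 19.8 kcal/mol at M06-2X/6-311+G(d,p), 25.2 kcal/mol at PBE0-D3(BJ)/def2-TZVP and 27.7 kcal/mol at ωB97M-V/def2-TZVP.

The reaction energies get their own line on the board, in the same order of levels. We begin that line with a reaction energy of 14.5 kcal/mol at B3LYP-D3(BJ)/def2-SVP in the gas phase, in electronic energy, between the separate, relaxed molecules of the two sides. Beside it stands a reaction energy of 12.7 kcal/mol at B3LYP/6-31G(d)//B3LYP-D3(BJ)/def2-SVP in the gas phase, in electronic energy, between the separate, relaxed molecules of the two sides. Next comes a reaction energy of 8.6 kcal/mol at B3LYP/def2-SVP//B3LYP-D3(BJ)/def2-SVP in the gas phase, in electronic energy, between the separate, relaxed molecules of the two sides. The third single point brings a reaction energy of 8.7 kcal/mol at M06-2X/6-311+G(d,p)//B3LYP-D3(BJ)/def2-SVP in the gas phase, in electronic energy, between the separate, relaxed molecules of the two sides. Then comes a reaction energy of 26.7 kcal/mol at PBE0-D3(BJ)/def2-TZVP//B3LYP-D3(BJ)/def2-SVP in the gas phase, in electronic energy, between the separate, relaxed molecules of the two sides. The line closes with a reaction energy of 19.9 kcal/mol at ωB97M-V/def2-TZVP//B3LYP-D3(BJ)/def2-SVP in the gas phase, in electronic energy, between the separate, relaxed molecules of the two sides.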